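`c1ccc(-[n:5]2[n:6][n:9][c:7](-c3ncco3)[n:2]2)cc1`

C7-N9 and N5-N6 are the two bonds that have to break in `c1ccc(-[n:5]2[n:6][n:9][c:7](-c3ncco3)[n:2]2)cc1>>c1ccc([N-:5][N+:2]#[C:7]c2ncco2)cc1.[N:6]#[N:9]`. The step drawn here, read from left to right, is a loss of dinitrogen from a 2-substituted tetrazole to a nitrile imine. The left side holds a single molecule, built on a five-membered ring of four nitrogens and one carbon. Read by label, that ring runs N5, N6, N9, C7, N2 and back to N5. N5 is the ring nitrogen that carries a phenyl ring. C7, the one ring carbon, carries an oxazole ring, joined through the carbon that lies between the oxazole's oxygen and its nitrogen. N2, N6 and N9 carry no substituent.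

The right side holds two molecules. One is dinitrogen, `[N:6]#[N:9]`, made of N6 and N9 alone. The other is the open chain `[C:7](#[N+:2][N-:5]c1ccccc1)c1ncco1`, whose atoms run in the order phenyl ring, N5, N2, C7, oxazole ring. The ring of the left side is cut at two places. No pair of atoms that stood apart on the left is joined on the right. What is new in the drawing is bond multiplicity: C7-N2 is drawn as a triple bond in the open chain, and N6-N9 is drawn as the triple bond of dinitrogen. The open chain bears two formal charges, minus on N5 and plus on N2, and each side of the step is neutral overall.

In this class one molecule becomes two; energies, geometries and harmonic frequencies alike come from B3LYP-D3(BJ)/def2-SVP, gas phase; the two reaction energies told here are taken between the separate, relaxed molecules of the two sides, as the product side's energy less the reactant side's. The correction of this step is -5.0 kcal/mol: its reaction energy is 20.8 kcal/mol in electronic energy and 15.8 kcal/mol with zero-point energy. Every vibration keeps some energy even at absolute zero, its zero-point energy; two molecules made from one have fewer vibrations together than the one had. Taking every class together, over 8,144 computed steps in which one molecule becomes two, none larger than 24 non-hydrogen atoms, the median of the corrections is -3.8 kcal/mol and four in five fall between -5.0 kcal/mol and -2.4 kcal/mol; a step of an unknown class can go by this: take 3.8 kcal/mol off its electronic reaction energy, give or take 1.4 kcal/mol. Among 274 counted steps of this class the median correction is -5.2 kcal/mol; -5.4 kcal/mol to -4.8 kcal/mol holds four in five; this step's own correction lies inside that range. The reaction energy with zero-point energy of a further step of this class is estimated by its electronic reaction energy less 5.2 kcal/mol, the margin being 0.4 kcal/mol (how far that range reaches from its median); both margins are on the correction between the two kinds of energy, neither on the level's own error. On this step the coarser rule gives 17.0 kcal/mol against 15.8 kcal/mol computed: 1.2 kcal/mol apart, inside the coarser rule's margin of 1.4 kcal/mol. With the class's median instead, 20.8 kcal/mol less 5.2 kcal/mol makes 15.6 kcal/mol, 0.2 kcal/mol away from the computed 15.8 kcal/mol, inside the class's margin of 0.4 kcal/mol; of the two the class's rule lands nearer.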